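What happens to the barriers of the following two reactions on the way from electronic energy to free energy?

The first reaction is `[H]/[N:6]=[CH:2]/[C:12](N)=[CH:10]\C>>C[C@H:10]1[NH:6][CH:2]=[C:12]1N`, and the second reaction is `[C-:9]#[O+:7].[H]/N=[C:4]1/C(C)N[N:5]1C>>[H]/N=[C:4]1/C(C)N[N:5](C)[C:9]1=[O:7]`.

One open-chain molecule goes into the first reaction. Its backbone is a row of four labelled atoms: N6, C2, C12 and C10. N6 carries a hydrogen and is doubly bonded to C2. C2 carries a hydrogen of its own and is singly bonded to C12. C12 bears an amino group and is doubly bonded to C10. C10 bears a hydrogen and a methyl group. The row therefore holds two double bonds, one at each end, with the single bond C12-C2 between them. N6 and C10 are the two ends of the row, and these are the atoms that meet.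

In the first reaction one bond forms and none breaks. The new bond is C10-N6, and it joins the two ends of the row into a ring of four atoms. C12-C10 drops to a single bond, C12-C2 rises to a double bond, and C2-N6 drops to a single bond. Reading round the ring of the product, N6 is bonded to C2 and to C10 and keeps its hydrogen. C2 and C12 share the one double bond of the ring. The amino group remains on C12, outside the ring. C10 now has four different neighbours, namely a hydrogen, the methyl group, N6 and C12, and the product is drawn with a defined stereocentre there. The open chain has no such centre. Every atom of the chain remains in the product, and one molecule comes out. What is there at the end that was absent at the start is a ring, a new carbon-nitrogen bond and a stereocentre. The calculation passes from chain to ring through a saddle point at which the reacting atoms form a ring of four atoms.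

All barriers here stand at ωB97M-V/def2-TZVP on geometries from B3LYP-D3(BJ)/def2-SVP in the gas phase; the first reaction's barriers are counted from the minimum at the reactant end of the path, the second's from the separated molecules. Zero-point and thermal terms come from a frequency calculation at B3LYP-D3(BJ)/def2-SVP, at 298.15 K. From electronic energy to free energy, the first reaction's barrier in kcal/mol reads 51.8 (electronic energy), 50.6 (zero-point energy added), 50.0 (enthalpy), 51.8 (free energy, harmonic, 1 atm), 51.4 (free energy, low modes after Grimme, 1 M).

Two molecules go into the second reaction. One is carbon monoxide, drawn with a triple bond from C9 to O7, a formal negative charge on C9 and a formal positive charge on O7. The other is a ring of four atoms: C4, N5, a ring nitrogen that bears a hydrogen, and a ring carbon that bears a methyl group and a hydrogen. N5 bears a methyl group of its own and is bonded to C4 and to the ring nitrogen. C4 is bonded to the ring carbon, and outside the ring it is doubly bonded to a nitrogen that carries a hydrogen.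

In the second reaction two bonds form and one breaks. C9-C4 and N5-C9 are the new bonds, and N5-C4 breaks. C9-O7 drops to a double bond. C9 ends up bonded to C4, N5 and O7, and the two formal charges are gone. The ring is opened at N5-C4 and shut again through C9, which gives a ring of five atoms: C4, C9, N5, the ring nitrogen and the ring carbon. The product carries a carbonyl group in the ring. The outer double bond on C4 and both methyl groups remain where they were. All atoms of both partners stay in the product, and the two molecules end as one. In the computed saddle point three of the four labelled atoms form a ring, and a bond that changes lies outside it.

The second reaction's barrier in kcal/mol: electronic energy 60.4; with zero-point energy 60.6; enthalpy 59.8; free energy (harmonic, 1 atm) 70.5; free energy (low modes after Grimme, 1 M) 68.9.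

The drawings count the species that go in: carbon monoxide and the ring in the second reaction, the open chain alone in the first.

Moving the standard state from 1 atm to 1 M lowers the free-energy barrier by 1.9 kcal/mol at 298.15 K (RT ln 24.46) where two molecules become one saddle point, as in the second reaction, and leaves it as it is where one species goes in, as in the first reaction. The low modes' treatment after Grimme moves the first reaction's barrier by -0.4 and the second's by +0.3 kcal/mol in the last step, apart from the standard state.

Side by side, the second reaction starts from two molecules, the first reaction from one; in neither is a hydrogen among the atoms whose bonds form or break. Both drawings end in one molecule that holds a ring, and nitrogen stands in both rings. Much else differs. The first reaction builds its ring from an open chain, while the second reaction starts from a ring and ends with a ring of another size. The first product has a ring of four atoms with one nitrogen in it, and the second product has a ring of five atoms with two nitrogens in it. Oxygen takes part in the second reaction alone, and the amino group belongs to the first reaction alone. The first reaction forms one bond and breaks none, while the second forms two and breaks one.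

For the chain that becomes a ring and the ring that takes up carbon monoxide, in electronic energy the second reaction's barrier is the higher by 8.6 kcal/mol, in free energy (low modes after Grimme, 1 M) by 17.5 kcal/mol: the gap has grown by 8.9 kcal/mol.

Along the drawings, the chain stays one molecule from start to end, and carbon monoxide and its ring go from two molecules to one.

Step by step, the first reaction's barrier less the second's changes by -1.4 with zero-point energy, by +0.2 on the way to enthalpy, by -8.9 on the way to free energy and by +1.2 kcal/mol in the last step: together -8.9 kcal/mol, from -8.6 kcal/mol in electronic energy to -17.5 kcal/mol in free energy (low modes after Grimme, 1 M); a plus raises the first reaction's barrier against the second's. No other step moves the gap as far as the step to free energy does; the step to free energy and the last step pull against each other.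

With the open chain on one side and carbon monoxide with its ring on the other, from enthalpy to free energy (harmonic, 1 atm) the second reaction's barrier shifts by +10.7 and the first reaction's by +1.8 kcal/mol; 8.9 kcal/mol lies between the two steps, and the higher one is the second reaction's.

The chain of the first reaction is one molecule at the start and still one structure at its saddle point. Of the first reaction's step of +1.8 kcal/mol from enthalpy to free energy (harmonic, 1 atm), translation gives 0.0, rotation +0.1, the vibrations +1.7 kcal/mol.

Carbon monoxide and the ring are two molecules at the start and one structure at the saddle point of the second reaction. The second reaction: translation +10.5, rotation +2.9, vibrations -2.7 kcal/mol: together the step of +10.7 kcal/mol from enthalpy to free energy (harmonic, 1 atm).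

Joining those two partners are C9-C4 and N5-C9, the two bonds that form in the second reaction. Translation and rotation, the motion of whole molecules, move the second reaction's barrier by +13.4 and the first reaction's by +0.1 kcal/mol: in the second reaction the vibrations give back a part of what the lost motion costs.

One reaction from a single chain, one from two partners: for this pair, the step from enthalpy to free energy is the higher for the reaction from two molecules, as in 100 of 100 pairs of this kind. At the saddle point the two partners are one structure: what were free motions of two whole molecules are vibrations of one; that costs entropy, and so free energy at 298.15 K.

For the chain and for carbon monoxide with its ring, in both reactions the step that moves the barrier most is the step from enthalpy to free energy (harmonic, 1 atm): +1.8 kcal/mol in the first, +10.7 kcal/mol in the second.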